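Let us put on the board what the forecaster could see, and what it could not. It had the two structures, `C/[CH:1]=[C:5](/N)[C@H:8](O)[CH:2]=O` going to `C[C@H:1]([CH:2]=O)/[C:5](N)=[CH:8]/O`, the list of bonds that change, and the question. It had no energy, no length and no bond order from any calculation.

We read the drawing for ourselves. C2 is the carbon of the formyl group. In the reactant it is attached to C8, the carbon that carries the hydroxy group. C5 carries the amino group and stands between C8 and C1. C1 carries the methyl group. In this step C2-C1 forms and C8-C2 breaks. C5-C1 drops to a single bond, and C8-C5 rises to a double bond. The formyl group moves from one end of a three-carbon frame to the other, and the reacting atoms C1, C5, C8 and C2 form a ring of four atoms at the transition state.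

Now the forecast. The forecaster pictured a bridged transition state in which C2 would be partly bonded to both ends of the frame. It reasoned that the amino group should push electron density toward C1, and that this should make C1 a willing partner for the formyl carbon. It thought the hydroxy group would steady positive character at C8 as C8-C2 loosens, and that the carbonyl oxygen would let C2 take up negative charge. The forecaster argued that such help from both ends should bring the barrier below that of an unassisted shift, yet it expected the migration of a carbon fragment still to cost a good deal. The forecaster judged reactant and product to be of like stability, so it expected a central transition state. Both partial bonds should be long in the forecaster's view, and C8-C2 was expected to be the longer of the two since C8 should let C2 go readily.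

We turn to the optimised saddle point and begin with geometry. On the side of the new bond we find C2-C1 measuring 1.84 Å at the transition state, set against C2-C1 measuring 1.52 Å at the product end of the path. The blind forecast of 2.15 Å for C2-C1 at the transition state came out 0.31 Å too long. The bond that is given up starts as C8-C2 measuring 1.53 Å at the reactant end of the path, and at the top of the path we have C8-C2 measuring 1.82 Å at the transition state. For this second distance, the forecast of 2.22 Å for C8-C2 came out 0.40 Å too long.

Next we ask how far each bond has come, and for that we need a convention: by bond order is meant the Wiberg bond order in the IAO basis, by charge the IAO charge, at B3LYP-D3(BJ)/def2-SVP. The saddle point shows a bond order of 0.60 for C2-C1 at the transition state and a bond order of 0.59 for C8-C2. Along the frame underneath we read a bond order of 1.13 for C8-C5 and a bond order of 1.13 for C5-C1. In terms of progress, C2-C1 stands at 60% of its change in bond order, and C8-C2 stands at 38% of its change in bond order. On average the two forming and breaking bonds stand at 49% of their change in bond order. On where the saddle point lies along the path, the blind forecast that the transition state would be central holds: the transition state is central.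

What remains is the height of the climb, and a second convention goes on the board: barriers are counted from the minimum at the reactant end of the path; unless something else is named they are given in electronic energy, in the gas phase, at M06-2X/def2-TZVP//B3LYP-D3(BJ)/def2-SVP. Between the two ends the calculation gives a reaction energy in electronic energy between the minima at the two ends of the path at M06-2X/def2-TZVP//B3LYP-D3(BJ)/def2-SVP in the gas phase that comes to -4.5 kcal/mol. At this level the step runs further downhill than the forecaster's guess of like stability implied. With the other two functionals we get a barrier in electronic energy above the minimum at the reactant end of the path at B3LYP-D3(BJ)/def2-SVP in the gas phase that comes to 40.7 kcal/mol. We also get a barrier in electronic energy above the minimum at the reactant end of the path at ωB97M-V/def2-TZVP//B3LYP-D3(BJ)/def2-SVP in the gas phase that comes to 41.6 kcal/mol. The value we keep for the comparison is a barrier in electronic energy above the minimum at the reactant end of the path at M06-2X/def2-TZVP//B3LYP-D3(BJ)/def2-SVP in the gas phase that comes to 41.1 kcal/mol. The blind forecast of 33.0 kcal/mol for the barrier in electronic energy above the minimum at the reactant end of the path at M06-2X/def2-TZVP//B3LYP-D3(BJ)/def2-SVP in the gas phase came out 8.1 kcal/mol too low.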